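Which bonds have to be made and broken between the named atoms of `N#C[C:7]#[N+:2][CH-:9][C:10]1=[C:6]([CH3:3])CCCC1>>N#C/[CH:7]=[N:2]/[CH:9]=[C:10]1/CCCC[C:6]1=[CH2:3]`?

As drawn, from left to right, this step is a [1,6] shift of hydrogen from a methyl group, cis to the dipole on the far carbon of the vinyl group, to the nitrile carbon of a C-vinyl nitrile ylide, giving a 2-azatriene.

H3-C7 forms and H3-C3 breaks. H3 passes from C3 to C7.

What is the reactant? It is a neutral molecule with two formal charges: N2 carries the positive charge, and C9, which bears one hydrogen, carries the negative charge. N2 stands between C9 and C7, with a triple bond to C7, and C7 carries a cyano group. The molecule has a six-membered carbon ring with one double bond. That double bond joins C10 to C6. C10 carries C9, and C6 carries the methyl group made up of C3 and its hydrogens, H3 among them.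

What is the product? It is a neutral molecule with no formal charges. C7 bears the former H3 and the cyano group and has a double bond to N2. C3 is a methylene end on C6.

Which bonds of the carbon chain change as drawn? C3-C6 rises to a double bond. C10-C9 rises to a double bond. C6-C10 drops to a single bond. The ring of the product carries its two double bonds outside the ring, on neighbouring ring atoms.

Electronic energies in the gas phase are used throughout; by reaction energy is meant the difference between the reactant and the product, each at its lowest located minimum; the geometries come from B3LYP-D3(BJ)/def2-SVP and stay the same at both levels. From B3LYP-D3(BJ)/def2-SVP to ωB97M-V/def2-TZVP this step's reaction energy goes from -17.1 kcal/mol to -21.9 kcal/mol: a shift of -4.8 kcal/mol. For this class (166 counted steps), the median shift is -4.0 kcal/mol, with eight of ten between -5.5 kcal/mol and -2.6 kcal/mol; this step is among those counted and lies inside that span. For a further step of this class, the class's rule gives that step's reaction energy at ωB97M-V/def2-TZVP as the one at B3LYP-D3(BJ)/def2-SVP less 4.0 kcal/mol, give or take 1.5 kcal/mol (how far that span reaches from its median); that margin is on the change of level alone. For this step the rule yields -17.1 kcal/mol less 4.0 kcal/mol, that is -21.1 kcal/mol; at ωB97M-V/def2-TZVP the calculation gives -21.9 kcal/mol; the difference, 0.8 kcal/mol, is inside the margin; the rule aside, 4.8 kcal/mol separates the value at B3LYP-D3(BJ)/def2-SVP from the value at ωB97M-V/def2-TZVP.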